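Which groups sit on and next to the reacting atoms can be read from the reaction as drawn: `Fc1ccccc1[C@H:6]1[CH:5]=[CH:8][CH2:9][N:4]=[N:2]1>>Fc1ccccc1/[CH:6]=[CH:5]\[CH:8]=[CH2:9].[N:4]#[N:2]`.

The step drawn here, read from left to right, is a retro-Diels-Alder loss of dinitrogen from a 3,6-dihydropyridazine to a diene.

What is the reactant? It is a six-membered ring of four carbons and two nitrogens, with one carbon-carbon double bond and one nitrogen-nitrogen double bond.

What sits on the reacting carbons? C6 bears an ortho-fluorophenyl group and one hydrogen, and it is a stereocentre as drawn. C9 is a methylene carbon with two hydrogens. The alkene carbons C5 and C8, each with one hydrogen, stand next to them.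

Which bonds change? C6-N2 breaks and C9-N4 breaks, and the two nitrogens leave as dinitrogen, in which N4-N2 rises to a triple bond. C5-C8 drops to a single bond, while C6-C5 rises to a double bond and C8-C9 rises to a double bond.

What comes out beside dinitrogen? An open-chain diene of four carbons, C6, C5, C8 and C9, with the aryl group on C6 and a terminal methylene at C9. Across C6-C5 the drawing places the aryl group and C8 cis.

Every barrier is taken from the reactant at its lowest located minimum; one level serves throughout, B3LYP-D3(BJ)/def2-SVP, and the energies are electronic; the structures are the gas-phase ones throughout, and a solvent model is laid on them in single-point calculations.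

For this step a barrier of 9.8 kcal/mol in the gas phase stands beside one of 10.8 kcal/mol in a conductor-like polarizable continuum model of toluene: a change of +1.0 kcal/mol.

Among the steps counted for the class, 345 in all, eight of ten shifts lie from +0.5 kcal/mol to +1.2 kcal/mol, around a median of +1.0 kcal/mol; this step belongs to those counted and lies within that span.

As for a further step of this class, the barrier in the conductor-like model of toluene is estimated as the one in the gas phase plus 1.0 kcal/mol, the margin being 0.5 kcal/mol (so far does the span reach from its median); such a margin leaves the continuum model's own error aside.

For the step at hand, 9.8 kcal/mol plus 1.0 kcal/mol gives 10.8 kcal/mol, the very value computed in the conductor-like model of toluene, to the tenth; the barrier in the gas phase, left as it is, lies 1.0 kcal/mol from the value computed in the conductor-like model of toluene.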